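Start with what is drawn. The reactant `O=[C:5](O)[O:7][CH2:4][OH:1]` has a methylene carbon, C4, carrying two oxygens: the hydroxyl oxygen O1 and the ester oxygen O7. O7 links C4 to the carbonate carbon C5, which also bears a carbonyl oxygen and a hydroxyl group of its own. The products are `[O:7]=[CH2:4]` and `O=[C:5](O)[OH:1]`. Reading one side against the other, C5-O1 forms, while C5-O7 breaks and C4-O1 breaks. O7 stays on C4 and ends as the carbonyl oxygen of the small product. The hydrogen on O1 stays where it is. The four reacting atoms C4, O1, C5 and O7 make up a ring of four atoms at the transition state.

What would one expect from these structures alone? The forecaster reasoned that O1 is a nucleophile sitting close to an electrophilic carbonyl carbon, so that the new bond to C5 should be the opening move. It thought that C5 would then turn tetrahedral and that its bond to O7 would lengthen next. The forecaster argued that C4 could not take a second bond to O7 while still bonded to O1, so that C4-O1 should go last. The forecaster pictured a single transition state with an addition part and a fragmentation part, which it expected to show as two stages. For the height, the forecaster reasoned that a small ring with poor angles at C5 and no proton relay should set the barrier. It expected the transition state to be central.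

Now to the calculation. For the bonds, by bond order is meant the Wiberg bond order in the IAO basis. For the energies, what follows is electronic energy at B3LYP-D3(BJ)/def2-SVP in the gas phase wherever nothing else is named, with each barrier counted from the minimum at the reactant end of the path.

Look at the four-atom ring on the reactant side of the path, with an eye on the distance from O1 to C5. 25% into the stretch of the path in which the bonds change, the electronic energy at B3LYP-D3(BJ)/def2-SVP in the gas phase stands at 39.1 kcal/mol above the minimum at the reactant end of the path; C5-O1 is 1.91 Å long (bond order 0.21), C5-O7 is 1.54 Å long (0.78), C4-O1 is 1.46 Å long (0.92).

Where does the top of the path lie? In the calculation, the transition state lies at 54% of the stretch of the path in which the bonds change. The blind forecast that the transition state would be central holds: judged by how far the bond changes have come, the transition state is central.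

How high is that top? The path's own level gives a barrier of 62.5 kcal/mol in electronic energy above the minimum at the reactant end of the path at B3LYP-D3(BJ)/def2-SVP in the gas phase. A single-point check on the same geometries gives a barrier of 62.9 kcal/mol in electronic energy above the minimum at the reactant end of the path at ωB97M-V/def2-TZVP//B3LYP-D3(BJ)/def2-SVP in the gas phase. On the height, the blind forecast of 38.0 kcal/mol for the barrier in electronic energy above the minimum at the reactant end of the path at B3LYP-D3(BJ)/def2-SVP in the gas phase was 24.5 kcal/mol too low.

Beyond the top, the things to look at are the two old bonds of the ring and the new bond at C5. 76% into the stretch of the path in which the bonds change, the electronic energy at B3LYP-D3(BJ)/def2-SVP in the gas phase stands at 47.2 kcal/mol above the minimum at the reactant end of the path; C5-O1 is 1.46 Å long (bond order 0.85), C5-O7 is 2.08 Å long (0.10), C4-O1 is 1.93 Å long (0.23).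

Do the bonds change one after the other? Each has its own midpoint: C5-O7 reaches half of its change at 44% of the stretch of the path in which the bonds change, C5-O1 reaches half of its change at 51% of that stretch, and C4-O1 reaches half of its change at 58% of that stretch. By these midpoints, the guess that forming C5-O1 would be the opening move, with C5-O7 following, does not hold. As for the sequence, the blind forecast that C5-O1 would change before C4-O1 along the path has the numbers leaning its way: they put C5-O1 ahead of C4-O1, though not by enough on every measure for a firm call. That leaves the shape of the path: the forecast that the path would run in two stages does not hold: along the path the bonds change in one stage.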